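`O=[N+]([O-])c1ccc(/[CH:2]=[CH:1]/[CH2:3][B:9]2OCCO2)cc1`

I start with the left side. A para-nitrophenyl group sits on C2. C2 is double-bonded to C1. C1 is joined to C3, a methylene end, and C3 carries B9. B9 also bears two oxygens of a ring. That ring has five atoms. Now the whole step: `O=[N+]([O-])c1ccc(/[CH:2]=[CH:1]/[CH2:3][B:9]2OCCO2)cc1>>O=[N+]([O-])c1ccc([C@@H:2]([CH:1]=[CH2:3])[B:9]2OCCO2)cc1`. The step drawn here, read from left to right, is a 1,3-borotropic shift of an allylboron compound. I read the changes off the drawing. B9-C3 breaks and B9-C2 forms. C1-C2 drops to a single bond. C3-C1 rises to a double bond. I commit to that and ask how high the climb is.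

What would one expect from these structures alone? The forecaster pictured boron bridging C2 and C3 at the saddle point. It reasoned that the two oxygens would donate into the empty boron orbital. It thought this would weaken the bridging contact and make the shift hard. The nitrophenyl group should help by stabilizing negative charge on the benzylic carbon. The lost conjugation between alkene and arene should work the other way. The forecaster expected these two effects to cancel roughly.

The two ends come next. The forecaster expected the loss of conjugation to cost energy in the product. It thought the nitro-substituted ring would be a poor donor toward boron. It concluded that the step should be uphill, with the reactant the more stable isomer.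

Now I need a convention for the numbers. Barriers are counted from the reactant at its lowest located minimum; unless something else is named they are given in electronic energy, in the gas phase, at ωB97M-V/def2-TZVP//B3LYP-D3(BJ)/def2-SVP. The calculation gives a barrier of 40.4 kcal/mol in electronic energy above the reactant at its lowest located minimum at ωB97M-V/def2-TZVP//B3LYP-D3(BJ)/def2-SVP in the gas phase. The blind forecast of 36.0 kcal/mol for the barrier in electronic energy above the reactant at its lowest located minimum at ωB97M-V/def2-TZVP//B3LYP-D3(BJ)/def2-SVP in the gas phase lies 4.4 kcal/mol under the calculated value.

That is the bare number, and I go on from it one term at a time. With the zero-point term in, I have a barrier of 39.4 kcal/mol in electronic energy with zero-point energy above the reactant at its lowest located minimum at ωB97M-V/def2-TZVP//B3LYP-D3(BJ)/def2-SVP in the gas phase. Next comes a barrier of 38.8 kcal/mol in enthalpy above the reactant at its lowest located minimum at ωB97M-V/def2-TZVP//B3LYP-D3(BJ)/def2-SVP in the gas phase. Going from electronic energy to enthalpy at B3LYP-D3(BJ)/def2-SVP in the gas phase lowers the barrier, counted from the reactant at its lowest located minimum, by 1.6 kcal/mol.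

Free energy is the next kind. Its climb to the saddle point is the quantity that enters the rate of a step. The harmonic treatment brings a barrier of 42.5 kcal/mol in free energy (harmonic, 1 atm) above the reactant at its lowest located minimum at ωB97M-V/def2-TZVP//B3LYP-D3(BJ)/def2-SVP in the gas phase. Going from electronic energy to free energy (harmonic, 1 atm) at B3LYP-D3(BJ)/def2-SVP in the gas phase raises the barrier, counted from the reactant at its lowest located minimum, by 2.1 kcal/mol.

Now the low modes get their own treatment. That brings a barrier of 40.9 kcal/mol in free energy (low modes after Grimme, 1 atm) above the reactant at its lowest located minimum at ωB97M-V/def2-TZVP//B3LYP-D3(BJ)/def2-SVP in the gas phase. Going from electronic energy to free energy (low modes after Grimme, 1 atm) at B3LYP-D3(BJ)/def2-SVP in the gas phase moves the barrier, counted from the reactant at its lowest located minimum, by 0.5 kcal/mol, which counts as about the same.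

The standard state is my last switch. The harmonic route arrives at a barrier of 42.5 kcal/mol in free energy (harmonic, 1 M) above the reactant at its lowest located minimum at ωB97M-V/def2-TZVP//B3LYP-D3(BJ)/def2-SVP in the gas phase. The other route arrives at a barrier of 40.9 kcal/mol in free energy (low modes after Grimme, 1 M) above the reactant at its lowest located minimum at ωB97M-V/def2-TZVP//B3LYP-D3(BJ)/def2-SVP in the gas phase.

Where does the step lead? It ends at `C=C[C@@H](B1OCCO1)c1ccc([N+](=O)[O-])cc1`. I get a reaction energy of 4.5 kcal/mol in electronic energy between the minima at the two ends of the path at ωB97M-V/def2-TZVP//B3LYP-D3(BJ)/def2-SVP in the gas phase. I also get a reaction energy of 6.4 kcal/mol in electronic energy between the minima at the two ends of the path at B3LYP-D3(BJ)/def2-SVP in the gas phase. The relaxed pair gives a reaction energy of 4.5 kcal/mol in electronic energy between the separate, relaxed molecules of the two sides at ωB97M-V/def2-TZVP//B3LYP-D3(BJ)/def2-SVP in the gas phase. The blind forecast of 3.0 kcal/mol for the reaction energy in electronic energy between the separate, relaxed molecules of the two sides at ωB97M-V/def2-TZVP//B3LYP-D3(BJ)/def2-SVP in the gas phase lies 1.5 kcal/mol under the calculated value and counts as a hit.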